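In `C[C:5]1(C)CC(=O)[C:2](N)=[C:4]1[OH:3]>>[H]/[O+:3]=[C-:4]\[C:2]1(N)C(=O)C[C:5]1(C)C`, C5-C2 forms. C5-C4 breaks in the same step. A class here gathers steps in which the same bonds change; in this step a carbon-carbon bond forms, a carbon-carbon bond breaks, a carbon-oxygen single bond becomes a double bond and a carbon-carbon double bond becomes a single bond; its fellow members are steps that start from one molecule, from a public data set, recomputed here. In the steps of one class the same bonds change and the same ones share an atom; the members have at most 10 non-hydrogen atoms. The reactant is a cyclopentenone, a five-membered carbocycle whose ring runs from C5 through a methylene carbon and a ketone carbon to C2 and C4, and from C4 back to C5. C5 is a quaternary carbon: it bears two methyl groups and is bonded to C4 and to the methylene carbon. C2 bears the amino group and is bonded directly to the ketone carbon. C4 bears the hydroxyl group, whose oxygen is O3, and the ring double bond joins C4 to C2. In the step, C5 passes from C4 to the neighbouring ring atom C2. C4-C2 drops to a single bond, and C4-O3 rises to a double bond. At the saddle point three of the four labelled atoms form a ring, and the other labelled atom lies outside it. The product contains a new four-membered ring, a cyclobutanone made up of C2, the ketone carbon, the methylene carbon and C5. C2 is now a quaternary centre bearing the amino group, the ketone carbon, C5 and C4. C4 stands outside the ring, bonded to C2 and O3, and carries a formal negative charge. O3 bears one hydrogen and carries a formal positive charge. Counted from the minimum at the reactant end of the path: electronic energies, gas phase, geometries from B3LYP-D3(BJ)/def2-SVP throughout. The barrier of this step: 89.3 kcal/mol at M06-2X/def2-TZVP; 88.4 kcal/mol at ωB97M-V/def2-TZVP; the move, -0.9 kcal/mol. Eight of ten of the 73 steps of its class computed alike show a move between -1.7 kcal/mol and 0.0 kcal/mol, with a median of -1.0 kcal/mol: this step lies inside that span. What to allow for on a next step of this class computed alike: 1.0 kcal/mol around the barrier at M06-2X/def2-TZVP with the class's median added, as in eight of ten or more of these steps. Left as it stands, this step's 89.3 kcal/mol at M06-2X/def2-TZVP lies 0.9 kcal/mol from its barrier at ωB97M-V/def2-TZVP; once the median is added the distance is 0.1 kcal/mol (the sum: 88.3 kcal/mol): within the allowance. The 73 steps counted include this step.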